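`Br[C:4]#[N+:5][O-:2].C[C:7](C)=[S:8]`

Which bonds have to be made and broken among C4, N5, O2, C7 and S8 is read from the reaction as drawn: `Br[C:4]#[N+:5][O-:2].C[C:7](C)=[S:8]>>C[C:7]1(C)[O:2][N:5]=[C:4](Br)[S:8]1`. As drawn, from left to right, this step is a 1,3-dipolar cycloaddition of a nitrile oxide to a thiocarbonyl group. The left side holds two molecules. One is a nitrile oxide in which C4 carries a bromine atom and is triply bonded to N5; N5 bears a formal positive charge and is singly bonded to O2, which bears a formal negative charge. The other is a thioketone whose carbon C7 carries two methyl groups and is doubly bonded to S8. The right side is one molecule without formal charges, a five-membered ring running from C7 through O2, N5, C4 and S8 back to C7. C4-S8 and O2-C7 are the two new bonds. C4-N5, triple on the left, is double on the right, and S8-C7 drops to a single bond. No bond between labelled atoms is gone from the product side. Both levels are run on one set of geometries, from B3LYP-D3(BJ)/def2-SVP; all energies are electronic energies in the gas phase; a reaction energy is the difference between the separate, relaxed molecules of the two sides. This step's reaction energy is -46.4 kcal/mol at B3LYP-D3(BJ)/def2-SVP and -54.4 kcal/mol at ωB97M-V/def2-TZVP: the reaction energy shifts by -8.0 kcal/mol. Within the class, over 71 counted steps, the shift has a median of -7.5 kcal/mol, eight of ten from -9.4 kcal/mol to -6.5 kcal/mol; this step is among those counted and lies inside that span. With a further step of this class in hand, take 7.5 kcal/mol off its reaction energy at B3LYP-D3(BJ)/def2-SVP to estimate the one at ωB97M-V/def2-TZVP, usually to within 1.9 kcal/mol (how far the span above reaches from its median); that margin is on the change of level alone. On this step: -46.4 kcal/mol less 7.5 kcal/mol gives -53.9 kcal/mol; the value computed at ωB97M-V/def2-TZVP is -54.4 kcal/mol, 0.5 kcal/mol away, inside the margin.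

How often such an estimate holds was counted on some computed cases of the class; for further cases it may hold less often.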